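`N#CC[S@:5]([S:6][CH3:3])=[O:4]>>[CH2:3]=[S:6].N#CC[S:5][OH:4]`

`CC[S@@:5](=[O:4])[S:6][CH3:3]>>CC[S:5][OH:4].[S:6]=[CH2:3]`

The two reactions drawn here belong to one class: read from left to right, each is a syn elimination of a thiosulfinate over five centres, giving a thiocarbonyl compound and a sulfenic acid.

The single change between the two structures is the group on S5: a cyanomethyl group in the cyanomethyl member, an ethyl group in the ethyl member. Each reactant is a thiosulfinate. Its S5 bears that group, the doubly bonded O4 and the sulfur S6, and S6 carries a methyl group made up of C3 and its three hydrogens, H3 among them. In both members, H3-C3 and S6-S5 break and H3-O4 forms, while C3-S6 rises to a double bond and S5-O4 drops to a single bond. S5 loses its bond to S6, and the changed group therefore stands directly on an atom that loses a bond. The thiocarbonyl product, built from C3 and S6, is common to both members. The sulfenic acid keeps the changed group on S5, with O4 bonded to S5 and the former H3 bonded to O4.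

The energies in both media rest on the geometries optimised in the gas phase; the barriers are given in electronic energy, all of them at B3LYP-D3(BJ)/def2-SVP; either member's barrier starts from the reactant at its lowest located minimum; gaps of 1.0 kcal/mol or less are left uncalled.

The cyanomethyl member comes to a barrier of 18.9 kcal/mol in the gas phase, the ethyl member to one of 17.5 kcal/mol; the gap is 1.4 kcal/mol, and the lower barrier is the ethyl member's.

In a conductor-like polarizable continuum model of toluene one finds a barrier of 19.4 kcal/mol for the cyanomethyl member and of 18.2 kcal/mol for the ethyl member: the two lie 1.2 kcal/mol apart, and the ethyl member has the lower barrier.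

The cyanomethyl member's barrier moves by +0.5 kcal/mol from the gas phase to the conductor-like model of toluene, the ethyl member's by +0.7 kcal/mol; the ethyl member's barrier less the cyanomethyl member's makes a gap of -1.4 kcal/mol before the change and of -1.2 kcal/mol after, a move of 0.2 kcal/mol.

With 79 pairs of 61 reactions of this class counted, the sizes of the moves have these medians: 0.5 kcal/mol for a barrier, 0.2 kcal/mol for a gap; for eight of ten gaps the move is 0.4 kcal/mol or less; 40 of the pairs have a gap that is called in the gas phase: in the conductor-like model of toluene the order is kept in 36 of these, turned round in none and too close to call in 4; this pair is one of those counted.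

Where a further pair of the class comes in, what the gap is in the gas phase serves as the estimate in the conductor-like model of toluene, and eight of ten stay within 0.4 kcal/mol of that; a barrier by itself moves by 0.5 kcal/mol in the median, at least twice as far as a gap (0.2 kcal/mol); these numbers leave aside how near the continuum model comes to the truth.

Here the gap moves by 0.2 kcal/mol, which is within the allowance of 0.4 kcal/mol; the ethyl member has the lower barrier in the gas phase and in the conductor-like model of toluene alike: the order holds.

How often such an estimate holds was counted on some computed cases of the class; for further cases it may hold less often.

Oxidised sulfur needs a larger basis than def2-SVP. On the same geometries the more reliable ωB97M-V/def2-TZVP gives gas-phase barriers of 29.5 kcal/mol for the cyanomethyl member and 28.1 kcal/mol for the ethyl member.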